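`C[c:1]1[n:7][n:11][cH:9][n:4][n:5]1.C1CC1[C:3]#[CH:8]>>C[C@@:1]12[N:7]=[N:11][C@@H:9]([N:4]=[N:5]1)[CH:8]=[C:3]2C1CC1`

`C[c:1]1[n:7][n:11][cH:9][n:4][n:5]1.[CH:3]#[CH:8]>>C[C@@:1]12[N:7]=[N:11][C@@H:9]([N:4]=[N:5]1)[CH:8]=[CH:3]2`

Taken from left to right as drawn, each of the two reactions is a Diels-Alder reaction of an azine with an alkyne.

The single change between the two reactions is the group on C3: the cyclopropyl member carries a cyclopropyl group there, the hydrogen member a hydrogen atom. On the left-hand side of each reaction stand two separate molecules: a six-membered ring of C1, N7, N11, C9, N4 and N5, with a methyl group on C1 and hydrogen on C9, and an alkyne whose triple bond joins C3 and C8, with hydrogen on C8. The right-hand side of each reaction is one bicyclic molecule. Two bonds form, C1-C3 and C9-C8, and C1 and C9 become bridgeheads joined by three two-atom bridges: N7-N11, N5-N4 and C3-C8. No connection between two atoms is gone. C1-N5, C1-N7, N4-C9 and N11-C9 drop to single bonds, N5-N4 and N7-N11 rise to double bonds, and C3-C8 is a double bond on the right-hand side. The group that differs stands on C3 on both sides, an atom whose bonds change: C3 is one end of the triple bond on the left-hand side, and on the right-hand side it is one end of C1-C3 and of the double bond to C8.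

A reaction energy is, for both members, the difference between the separate, relaxed molecules of the two sides, left-hand side subtracted from right-hand side; lower means further towards the negative; at 1.0 kcal/mol or less apart, two reaction energies are too close to call; the four numbers rest on the structures optimised at B3LYP-D3(BJ)/def2-SVP; neither the kind of energy nor the medium changes: each number is an electronic reaction energy in the gas phase. The cyclopropyl member's reaction energy at B3LYP/def2-SVP amounts to -30.8 kcal/mol, the hydrogen member's to -35.6 kcal/mol; the two differ by 4.8 kcal/mol, with the hydrogen member the lower. For the reaction energy at B3LYP-D3(BJ)/def2-SVP the calculation returns -40.0 kcal/mol for the cyclopropyl member and -41.8 kcal/mol for the hydrogen member: a difference of 1.8 kcal/mol, and the hydrogen member lies lower. The hydrogen member's reaction energy less the cyclopropyl member's equals the energy of an exchange on paper, in which the hydrogen member's reaction runs forwards and the cyclopropyl member's backwards. The cyclopropyl member's reaction energy shifts by -9.2 kcal/mol between B3LYP/def2-SVP and B3LYP-D3(BJ)/def2-SVP; the hydrogen member's shifts by -6.2 kcal/mol; the difference reads -4.8 kcal/mol at B3LYP/def2-SVP and -1.8 kcal/mol at B3LYP-D3(BJ)/def2-SVP and so changes by 3.0 kcal/mol. The count for this class covers 100 pairs built from 84 reactions: a pair's difference changes by a median of 0.9 kcal/mol, against 8.2 kcal/mol for a reaction energy alone, both as sizes; in eight pairs out of ten the change is 2.0 kcal/mol or less; 85 pairs can be ranked at B3LYP/def2-SVP, and at B3LYP-D3(BJ)/def2-SVP the ranking is unchanged in 81, reversed in none and lost, as too close, in 4; this pair is one of the pairs counted for the class. If a further pair from the class is to be judged, the difference at B3LYP/def2-SVP is kept as the estimate at B3LYP-D3(BJ)/def2-SVP, with 2.0 kcal/mol either way covering eight cases out of ten; the ranking is kept in 81 of 85 ranked pairs; a difference changes by 0.9 kcal/mol in the median, a reaction energy on its own shifts by 8.2 kcal/mol: at least twice as much; the 2.0 kcal/mol reflects how the differences scatter, not how accurate either level is. The rule, applied to this pair, misses by 3.0 kcal/mol, outside the 2.0 kcal/mol allowed; the ranking is the same both times: the hydrogen member lies lower at B3LYP/def2-SVP and at B3LYP-D3(BJ)/def2-SVP.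

How often such an estimate holds was counted on some computed cases of the class; for further cases it may hold less often.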